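`C[N+:9](C)([O-:4])[CH2:8][C:6]#[C:5]c1ccc(C#N)cc1>>C[N:9](C)[O:4][C:5](c1ccc(C#N)cc1)=[C:6]=[CH2:8]`

`C[N+:9](C)([O-:4])[CH2:8][C:6]#[C:5]c1ccccc1>>C[N:9](C)[O:4][C:5](c1ccccc1)=[C:6]=[CH2:8]`

One class holds both reactions shown: taken from left to right as drawn, either one is a [2,3] shift of propargylamine N-oxides to O-allenyl hydroxylamines.

Same in the 4-cyanophenyl member and the phenyl member: the reacting atoms O4, C5, C6, C8 and N9, and every bond change among them. Left-hand side of each: one molecule with formal charges inside it, plus on N9 and minus on O4. N9 carries two methyl groups, O4 and the methylene carbon C8; C8 is bound to C6, and C6 is triply bound to C5, which carries the benzene ring. Right-hand side of each: again one molecule, now with no formal charges. O4 stands between N9 and C5, and C5, C6 and C8 form an allene that ends in a methylene at C8. New on the right: the C5-O4 bond. Gone: the C8-N9 bond. C6-C8 rises to a double bond, and C5-C6 is triple on the left and double on the right. The one changed group stands on C5: 4-cyanophenyl in the 4-cyanophenyl member, phenyl in the phenyl member. On both sides of each reaction, that ring is bound directly to C5, an atom whose bonds change. The cyano group is further off, on the ring carbon opposite the one bound to C5.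

Structures are not part of the comparison: reactants and products are the gas-phase ones in both media; two reaction energies within 1.0 kcal/mol of each other are too close to call; otherwise the more negative one is named as the lower; for both members the reaction energy is taken between the reactant and the product, each at its lowest located minimum, right-hand side less left-hand side; the reaction energies compared are electronic ones, from the single level B3LYP-D3(BJ)/def2-SVP.

The reaction energies in the gas phase are -20.7 kcal/mol (the 4-cyanophenyl member) and -18.9 kcal/mol (the phenyl member); the two differ by 1.8 kcal/mol, with the 4-cyanophenyl member the lower.

For the reaction energy in a conductor-like polarizable continuum model of toluene the calculation returns -16.3 kcal/mol for the 4-cyanophenyl member and -14.7 kcal/mol for the phenyl member; the two differ by 1.6 kcal/mol, with the 4-cyanophenyl member the lower.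

Run the phenyl member's reaction forwards and the 4-cyanophenyl member's backwards, on paper: the energy of that exchange is the phenyl member's reaction energy less the 4-cyanophenyl member's.

Putting the conductor-like model of toluene in place of the gas phase shifts the 4-cyanophenyl member's reaction energy by +4.4 kcal/mol and the phenyl member's by +4.2 kcal/mol; with its sign, the difference is +1.8 kcal/mol before and +1.6 kcal/mol after the change, 0.2 kcal/mol apart.

The count for this class covers 46 pairs built from 36 reactions: signs aside, the median is 3.6 kcal/mol for a reaction energy's shift and 0.2 kcal/mol for a difference's change, and 0.5 kcal/mol bounds the change in eight pairs out of ten; a lower member can be named in the gas phase in 25 pairs: in the conductor-like model of toluene the same member is lower in 23, the other in none, and the call is too close in 2; this pair is one of the pairs counted for the class.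

Looking ahead to the next pair of this class, take the difference in the conductor-like model of toluene to be its value in the gas phase: within 0.5 kcal/mol of that value eight times out of ten; of the 25 ranked pairs the ranking survives in 23; a difference changes by 0.2 kcal/mol in the median, a reaction energy on its own shifts by 3.6 kcal/mol: at least twice as much; whether the continuum model is right in itself, these counts do not say.

Carried over unchanged, this pair's difference would be off by 0.2 kcal/mol, within the 0.5 kcal/mol allowed; the ranking is the same both times: the 4-cyanophenyl member lies lower in the gas phase and in the conductor-like model of toluene.

How often such an estimate holds was counted on some computed cases of the class; for further cases it may hold less often.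

With the geometries unchanged, a better level, ωB97M-V/def2-TZVP, gives gas-phase reaction energies of -14.9 kcal/mol for the 4-cyanophenyl member and -12.8 kcal/mol for the phenyl member.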